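Student: In the fragmentation `N/[C:3]([OH:8])=[C:6](\N)[CH:2]=O>>N[C:3]#[C:6]N.O=[CH:2][OH:8]`, where along the path do the bonds change, and how high is the climb?

Tutor: Begin with what the drawing of `N/[C:3]([OH:8])=[C:6](\N)[CH:2]=O` tells you. C3 and C6 are joined by a double bond. C3 carries the hydroxyl oxygen O8 and an amino group. C6 carries a second amino group and the aldehyde carbon C2. The products are `N[C:3]#[C:6]N` and `O=[CH:2][OH:8]`. So O8 has to move from one carbon to another. In the list of changes, C2-O8 forms, C3-O8 breaks and C6-C2 breaks. The atoms O8, C3, C6 and C2 make up a ring of four atoms in the transition state.

Here is what somebody who saw only these structures made of them. The forecaster reasoned that a change through four centres is electronically disfavoured and that the products lie above the reactant. It thought that the two amino groups would help C3 let go of O8, but that they could not rescue the four-centre arrangement. A high barrier was therefore expected. On the sequence, the forecaster pictured O8 attacking the aldehyde carbon as the opening event. It expected the skeleton to come apart only once that contact was made, so C2-O8 should change before C6-C2. The forecaster argued that an energetically costly reaction should have a transition state close to the products. It also expected addition and fragmentation to show as two distinguishable stages around one saddle point.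

Now walk the path from the reactant end. Two conventions come in at this point. For the energies, energies are given in electronic energy at B3LYP-D3(BJ)/def2-SVP in the gas phase, unless something else is named, and a barrier is counted from the minimum at the reactant end of the path. For the bonds, charges are IAO charges and bond orders are Wiberg bond orders in the IAO basis.

Look at the start of the stretch and ask where O8 stands relative to its two carbons. The calculation gives this position: 1% into the stretch of the path in which the bonds change, the electronic energy at B3LYP-D3(BJ)/def2-SVP in the gas phase stands at 13.3 kcal/mol above the minimum at the reactant end of the path; C2-O8 is 2.72 Å long (bond order 0.02), C6-C2 is 1.46 Å long (1.09), C3-O8 is 1.37 Å long (1.04).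

Next, go to a point close behind the top and look at the same three bonds again, above all at which carbon now holds O8. There the calculation finds that 75% into that stretch the energy stands at 71.7 kcal/mol; C2-O8 is 1.52 Å long (bond order 0.75), C6-C2 is 1.61 Å long (0.76), C3-O8 is 2.21 Å long (0.15).

Where does the top itself lie? In the calculation the transition state comes at 71% of the stretch of the path in which the bonds change. On its character, the blind forecast that the transition state would be late does not hold: judged by how far the bond changes have come, the transition state is central.

Do the three bonds change one after the other? For the two bonds that break, the calculation finds that along the path C6-C2 lags behind C3-O8. On the pair that the forecaster had named, the blind forecast that C2-O8 would change before C6-C2 along the path has the numbers leaning in its favour: they put C2-O8 ahead, though not by enough on every measure for a firm call. On the form of the path as a whole, the forecast that the path would run in two stages holds: the path runs in two stages through a single transition state, with no minimum between them.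

That leaves the height of the climb. The calculation gives a 72.5 kcal/mol barrier in electronic energy above the minimum at the reactant end of the path at B3LYP-D3(BJ)/def2-SVP in the gas phase. On the same geometries it gives a 71.9 kcal/mol barrier in electronic energy above the minimum at the reactant end of the path at ωB97M-V/def2-TZVP//B3LYP-D3(BJ)/def2-SVP in the gas phase. As for the height, the blind forecast of 55.0 kcal/mol for the barrier in electronic energy above the minimum at the reactant end of the path at B3LYP-D3(BJ)/def2-SVP in the gas phase came out 17.5 kcal/mol too low.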